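Question: how high is the barrier of the step `O=[C:2]=[C:4](c1ccco1)/[CH:6]=[CH:1]\[CH:5]=[CH2:8]>>O=[C:2]1[CH2:8][CH:5]=[CH:1][CH:6]=[C:4]1c1ccco1`, and which numbers can stand for that one saddle point?

The structures come first. C2 is the carbon that holds the oxygen, and C4, bonded to it, carries the furan ring. From C4 a chain runs through C6, C1 and C5 to C8, a methylene end. As drawn, from left to right, this step is a six-electron ring closure of a dienylketene to a cyclohexa-2,4-dienone. The product has a six-membered ring that contains C2, C4, C6, C1, C5 and C8, so one new bond is needed: C2-C8 forms and closes the ring. Around that ring, C4-C6 rises to a double bond and C1-C5 rises to a double bond. C2-C4, C6-C1 and C5-C8 each drop to a single bond.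

Three things are open. How high is the saddle point on the way to that ring? How does its height move from one kind of energy to the next? From which minimum does the count start?

Energies are given in electronic energy at ωB97M-V/def2-TZVP//B3LYP-D3(BJ)/def2-SVP in the gas phase, unless something else is named, and a barrier is counted from the reactant at its lowest located minimum. In the calculation the step has a barrier in electronic energy above the reactant at its lowest located minimum at ωB97M-V/def2-TZVP//B3LYP-D3(BJ)/def2-SVP in the gas phase that comes to 12.5 kcal/mol.

The kinds of energy now follow in turn. With zero-point energy included, the step shows a barrier in electronic energy with zero-point energy above the reactant at its lowest located minimum at ωB97M-V/def2-TZVP//B3LYP-D3(BJ)/def2-SVP in the gas phase that comes to 12.3 kcal/mol. Going from electronic energy to electronic energy with zero-point energy at B3LYP-D3(BJ)/def2-SVP in the gas phase moves the barrier, counted from the reactant at its lowest located minimum, by 0.2 kcal/mol, which counts as about the same. The enthalpy brings a barrier in enthalpy above the reactant at its lowest located minimum at ωB97M-V/def2-TZVP//B3LYP-D3(BJ)/def2-SVP in the gas phase that comes to 11.5 kcal/mol.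

The free energy of activation is the difference in Gibbs free energy between the saddle point and the starting minimum, the quantity that enters a rate expression. The harmonic treatment yields a barrier in free energy (harmonic, 1 atm) above the reactant at its lowest located minimum at ωB97M-V/def2-TZVP//B3LYP-D3(BJ)/def2-SVP in the gas phase that comes to 13.8 kcal/mol. Going from electronic energy to free energy (harmonic, 1 atm) at B3LYP-D3(BJ)/def2-SVP in the gas phase raises the barrier, counted from the reactant at its lowest located minimum, by 1.2 kcal/mol. The treatment of the low modes then yields a barrier in free energy (low modes after Grimme, 1 atm) above the reactant at its lowest located minimum at ωB97M-V/def2-TZVP//B3LYP-D3(BJ)/def2-SVP in the gas phase that comes to 13.4 kcal/mol. Going from electronic energy to free energy (low modes after Grimme, 1 atm) at B3LYP-D3(BJ)/def2-SVP in the gas phase moves the barrier, counted from the reactant at its lowest located minimum, by 0.8 kcal/mol, which counts as about the same. The other standard state comes next, and the harmonic treatment there has a barrier in free energy (harmonic, 1 M) above the reactant at its lowest located minimum at ωB97M-V/def2-TZVP//B3LYP-D3(BJ)/def2-SVP in the gas phase that comes to 13.8 kcal/mol. With the low modes treated in the same way, the step has a barrier in free energy (low modes after Grimme, 1 M) above the reactant at its lowest located minimum at ωB97M-V/def2-TZVP//B3LYP-D3(BJ)/def2-SVP in the gas phase that comes to 13.4 kcal/mol.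

That leaves the starting point of the count. Every barrier so far starts from the reactant at its lowest located minimum. The path itself has a minimum of its own at the reactant end, and the computed climb from there is a barrier in electronic energy above the minimum at the reactant end of the path at ωB97M-V/def2-TZVP//B3LYP-D3(BJ)/def2-SVP in the gas phase that comes to 9.5 kcal/mol.

Last comes where the step leads. The step shows a -30.8 kcal/mol reaction energy in electronic energy between the minima at the two ends of the path at B3LYP-D3(BJ)/def2-SVP in the gas phase. The step has a -30.2 kcal/mol reaction energy in electronic energy between the minima at the two ends of the path at ωB97M-V/def2-TZVP//B3LYP-D3(BJ)/def2-SVP in the gas phase.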